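Here is the step on the board: `CC(=O)O[C:9](=[CH2:8])[CH2:7][N:1]=[N+:3]=[N-:6]>>CC(=O)O[C:9]([CH2:8][N:6]=[N+:3]=[N-:1])=[CH2:7]`. Start with the bonds as drawn: N6-C8 forms and N1-C7 breaks. Now walk along the chain. N1 sits on C7, C7 is joined to C9, and C9 carries the ester oxygen and the double bond to C8. In the same step C7-C9 rises to a double bond and C9-C8 drops to a single bond. What about the azide chain? It turns end for end: N6 ends up on C8, and N1 ends up as the free terminus.

The step drawn here, read from left to right, is a [3,3]-sigmatropic shift of an allylic azide (Winstein rearrangement). The molecules on the two sides of this step are the same, though atoms have changed places: the step is degenerate.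

So what do you want to ask of this step? How high does the saddle point stand above the reactant? And does that answer change with the kind of energy you quote, or with the method you use?

For the energies, unless something else is named, an energy here is an electronic energy at ωB97M-V/def2-TZVP on geometries from B3LYP-D3(BJ)/def2-SVP in the gas phase and a barrier is counted from the reactant at its lowest located minimum. The calculation places the saddle point at a 29.5 kcal/mol barrier above the reactant at its lowest located minimum, in electronic energy at ωB97M-V/def2-TZVP//B3LYP-D3(BJ)/def2-SVP in the gas phase.

Now keep the structures and change the kind of energy. Zero-point energy is the vibrational energy that a molecule retains even in its lowest vibrational state. Include it and you arrive at a 28.0 kcal/mol barrier above the reactant at its lowest located minimum, in electronic energy with zero-point energy at ωB97M-V/def2-TZVP//B3LYP-D3(BJ)/def2-SVP in the gas phase. The barrier, counted from the reactant at its lowest located minimum, falls by 1.5 kcal/mol when electronic energy with zero-point energy takes the place of electronic energy at B3LYP-D3(BJ)/def2-SVP in the gas phase.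

What about enthalpy? There you read a 27.8 kcal/mol barrier above the reactant at its lowest located minimum, in enthalpy at ωB97M-V/def2-TZVP//B3LYP-D3(BJ)/def2-SVP in the gas phase. The barrier, counted from the reactant at its lowest located minimum, falls by 1.7 kcal/mol when enthalpy takes the place of electronic energy at B3LYP-D3(BJ)/def2-SVP in the gas phase.

And free energy? The next entry is a 28.2 kcal/mol barrier above the reactant at its lowest located minimum, in free energy (harmonic, 1 atm) at ωB97M-V/def2-TZVP//B3LYP-D3(BJ)/def2-SVP in the gas phase. The barrier, counted from the reactant at its lowest located minimum, falls by 1.3 kcal/mol when free energy (harmonic, 1 atm) takes the place of electronic energy at B3LYP-D3(BJ)/def2-SVP in the gas phase. Change the standard state and you have a 28.2 kcal/mol barrier above the reactant at its lowest located minimum, in free energy (harmonic, 1 M) at ωB97M-V/def2-TZVP//B3LYP-D3(BJ)/def2-SVP in the gas phase.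

Now turn to the low modes. Their treatment brings you to a 28.3 kcal/mol barrier above the reactant at its lowest located minimum, in free energy (low modes after Grimme, 1 atm) at ωB97M-V/def2-TZVP//B3LYP-D3(BJ)/def2-SVP in the gas phase. The barrier, counted from the reactant at its lowest located minimum, falls by 1.2 kcal/mol when free energy (low modes after Grimme, 1 atm) takes the place of electronic energy at B3LYP-D3(BJ)/def2-SVP in the gas phase. Change the standard state once again, and the calculation arrives at a 28.3 kcal/mol barrier above the reactant at its lowest located minimum, in free energy (low modes after Grimme, 1 M) at ωB97M-V/def2-TZVP//B3LYP-D3(BJ)/def2-SVP in the gas phase.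

What happens when you change the method itself? Level after level on the same structures (the saddle point and the minima on both sides, from B3LYP-D3(BJ)/def2-SVP), the barrier in electronic energy above the reactant at its lowest located minimum in the gas phase reads 28.3 kcal/mol at B3LYP-D3(BJ)/def2-SVP, 25.5 kcal/mol at B3LYP-D3(BJ)/def2-TZVP, 30.0 kcal/mol at M06-2X/def2-TZVP, 31.1 kcal/mol at ωB97X-D/def2-TZVP and 29.5 kcal/mol at ωB97M-V/def2-TZVP.

Measure each shift against the geometry's own level. Going from B3LYP-D3(BJ)/def2-SVP to B3LYP-D3(BJ)/def2-TZVP//B3LYP-D3(BJ)/def2-SVP, in electronic energy in the gas phase, lowers the barrier, counted from the reactant at its lowest located minimum, by 2.8 kcal/mol. Likewise, going from B3LYP-D3(BJ)/def2-SVP to M06-2X/def2-TZVP//B3LYP-D3(BJ)/def2-SVP, in electronic energy in the gas phase, raises the barrier, counted from the reactant at its lowest located minimum, by 1.7 kcal/mol. Last on your list, going from B3LYP-D3(BJ)/def2-SVP to ωB97X-D/def2-TZVP//B3LYP-D3(BJ)/def2-SVP, in electronic energy in the gas phase, raises the barrier, counted from the reactant at its lowest located minimum, by 2.8 kcal/mol.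

Where does the step lead? The path closes with a reaction energy that comes to -0.8 kcal/mol between the minima at the two ends of the path, in electronic energy at B3LYP-D3(BJ)/def2-SVP in the gas phase. The step ends with a reaction energy that comes to -1.2 kcal/mol between the minima at the two ends of the path, in electronic energy at ωB97M-V/def2-TZVP//B3LYP-D3(BJ)/def2-SVP in the gas phase.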